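For the step `C[C@@H:6](O[C:9](O)=[O:2])[C:7](=O)O>>C[C@H:6]1O[C@@:9]1(O)[O:2][C:7](=O)O`, which bonds change, and where does its barrier stand among steps of its kind? C6-C9 and C7-O2 have to be made, C6-C7 has to be broken, and C9-O2 drops to a single bond. The steps classed with this one are steps that start from one molecule, taken from two public data sets and computed anew; they share one pattern of bonds with it: a carbon-carbon bond forms, a carbon-oxygen bond forms, a carbon-carbon bond breaks and a carbon-oxygen double bond becomes a single bond. Membership goes by the changing bonds and by which of them share an atom, not by what else the molecule bears; the largest member has 10 non-hydrogen atoms. The reactant is one open-chain molecule with two acid groups. C6 bears a methyl group, a hydrogen, the carboxylic acid carbon C7 and an ester oxygen that links it to C9. C9 is the carbon of a carbonic acid monoester: beyond that ester oxygen it bears a hydroxyl group and the doubly bonded O2. C7 bears its own doubly bonded oxygen and a hydroxyl group. Along the chain, O2 is joined to C7 through C9, the ester oxygen and C6. At the saddle point the reacting atoms C6, C7, O2 and C9 form a ring of four atoms. In the product, C6, C9 and the former ester oxygen close a three-membered ring, an oxirane. C6 bears the ring oxygen, C9, the methyl group and the hydrogen. C9 bears the ring oxygen, C6, a hydroxyl group and O2. C7 is now the carbon of a carbonic acid ester group, bound to O2, a doubly bonded oxygen and a hydroxyl group. The geometries come from B3LYP-D3(BJ)/def2-SVP; the barriers, electronic energies in the gas phase, count from the minimum at the reactant end of the path. At B3LYP/def2-SVP this step's barrier is 95.4 kcal/mol, at B3LYP-D3(BJ)/def2-SVP 95.8 kcal/mol: a move by +0.4 kcal/mol. The class's own record, 119 steps computed alike: a median move of -0.1 kcal/mol, eight of ten from -1.0 kcal/mol to +0.4 kcal/mol: this step lies at the upper edge of that span. A small median move, -0.1 kcal/mol: the allowance is what to mind; what carries over to a next step computed alike is the barrier at B3LYP/def2-SVP plus the class's median, with an allowance of 0.9 kcal/mol, as an estimate of the barrier at B3LYP-D3(BJ)/def2-SVP: eight of ten or more of the counted steps lay inside. With nothing added this step's barriers at B3LYP/def2-SVP and at B3LYP-D3(BJ)/def2-SVP lie 0.4 kcal/mol apart; the class's median added gives a sum of 95.3 kcal/mol, 0.5 kcal/mol away: within the allowance; on this step the median added makes the miss larger, not smaller. This step is one of the 119 steps counted.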